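What can be said before any energy is in hand? Start with the drawing: `C=C/[CH:2]=[N+:5](/C)[O-:7].C[C:4](C(=O)C(F)(F)F)=[CH2:8]>>C=C[C@@H:2]1[N:5](C)[O:7][C@:4](C)(C(=O)C(F)(F)F)[CH2:8]1`. On the left, C2 carries a vinyl group and a hydrogen and is double-bonded to N5. N5 carries a methyl group and the positive formal charge, and O7 carries the negative one. In the partner, C8 is a methylene end, and C4 carries a methyl group and a trifluoroacetyl group. Which bonds have to change? C2-C8 forms and O7-C4 forms, so a five-membered ring closes through C2, N5, O7, C4 and C8. C2-N5 drops to a single bond. C8-C4 drops to a single bond. The step drawn here, read from left to right, is a 1,3-dipolar cycloaddition of a nitrone to an alkene.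

A sceptic asks next where any energy comes from. The saddle point, which is exo and has the trifluoroacetyl carbonyl group s-cis to the reacting C8-C4 double bond, and the minima on both sides were optimised at B3LYP-D3(BJ)/def2-SVP. Every other level here is a single point on those structures. Three things are open. How high is the barrier? What does the whole step yield? And what does each of the other levels say for this one saddle point?

Any number needs its terms: energies are given in electronic energy at B3LYP-D3(BJ)/def2-SVP in the gas phase and a barrier is counted from the separated molecules, unless something else is named. For the height of the pass, the calculation finds a 7.6 kcal/mol barrier above the separated molecules, in electronic energy at B3LYP-D3(BJ)/def2-SVP in the gas phase. The balance of the step comes out as a -20.8 kcal/mol reaction energy between the separate, relaxed molecules of the two sides, in electronic energy at B3LYP-D3(BJ)/def2-SVP in the gas phase.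

What happens when the basis set is changed and the functional kept? On those geometries, the single points yield a 7.7 kcal/mol barrier above the separated molecules, in electronic energy at B3LYP-D3(BJ)/6-31G(d)//B3LYP-D3(BJ)/def2-SVP in the gas phase. For the two sides of the reaction they yield a -22.0 kcal/mol reaction energy between the separate, relaxed molecules of the two sides, in electronic energy at B3LYP-D3(BJ)/6-31G(d)//B3LYP-D3(BJ)/def2-SVP in the gas phase. How large is the shift? Set against B3LYP-D3(BJ)/def2-SVP, B3LYP-D3(BJ)/6-31G(d)//B3LYP-D3(BJ)/def2-SVP moves the barrier, counted from the separated molecules, by 0.1 kcal/mol: the two values count as about the same; both barriers are in electronic energy in the gas phase.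

Now the basis set stays as it was and the functional is changed. What does ωB97X-D/def2-SVP make of this saddle point? The computed result is an 8.9 kcal/mol barrier above the separated molecules, in electronic energy at ωB97X-D/def2-SVP//B3LYP-D3(BJ)/def2-SVP in the gas phase. For the overall step, the same single points bring a -29.4 kcal/mol reaction energy between the separate, relaxed molecules of the two sides, in electronic energy at ωB97X-D/def2-SVP//B3LYP-D3(BJ)/def2-SVP in the gas phase. The shift has to be stated too: set against B3LYP-D3(BJ)/def2-SVP, ωB97X-D/def2-SVP//B3LYP-D3(BJ)/def2-SVP raises the barrier, counted from the separated molecules, by 1.3 kcal/mol; both barriers are in electronic energy in the gas phase.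

One level remains, and it differs from the geometry's own in both functional and basis set. What does it give for the pass? Its single points on the same geometries yield a 12.3 kcal/mol barrier above the separated molecules, in electronic energy at M06-2X/6-311+G(d,p)//B3LYP-D3(BJ)/def2-SVP in the gas phase. And for the step as a whole? Here the calculation has a -26.8 kcal/mol reaction energy between the separate, relaxed molecules of the two sides, in electronic energy at M06-2X/6-311+G(d,p)//B3LYP-D3(BJ)/def2-SVP in the gas phase. The last question is the size of this shift: set against B3LYP-D3(BJ)/def2-SVP, M06-2X/6-311+G(d,p)//B3LYP-D3(BJ)/def2-SVP raises the barrier, counted from the separated molecules, by 4.7 kcal/mol; both barriers are in electronic energy in the gas phase.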